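The groups at the reacting atoms can be read straight off the drawing: `C=CC[N+:4](=[CH2:9])[O-:5].C/[CH:7]=[CH:8]/C=O>>C=CC[N:4]1[CH2:9][C@@H:7](C)[C@H:8](C=O)[O:5]1`. The step drawn here, read from left to right, is a 1,3-dipolar cycloaddition of a nitrone to an alkene. On the left, the nitrone `C=CC[N+:4](=[CH2:9])[O-:5]` has three things on N4: an allyl group, the oxygen O5 with its formal negative charge, and the methylene carbon C9, joined to N4 by a double bond. N4 itself carries the formal positive charge. Its partner `C/[CH:7]=[CH:8]/C=O` is an unsaturated aldehyde, trans as drawn, with its double bond between C7 and C8. C7 bears a methyl group and one hydrogen; C8 bears the formyl group and one hydrogen. On the right stands one neutral molecule, `C=CC[N:4]1[CH2:9][C@@H:7](C)[C@H:8](C=O)[O:5]1`, with a saturated five-membered ring made up of N4, C9, C7, C8 and O5. Two bonds are new: C9-C7 joins the methylene end of the nitrone to the methyl-bearing carbon, and O5-C8 joins the oxygen to the formyl-bearing carbon. C9-N4 drops to a single bond, and C7-C8 drops to a single bond. Both formal charges are gone, and C7 and C8 are stereocentres as drawn. A reaction energy is the difference between the separate, relaxed molecules of the two sides; the two levels differ in how the energy is computed, not in the structures: the geometries are those of B3LYP-D3(BJ)/def2-SVP; the energies are electronic, in the gas phase. For this step the calculation gives a reaction energy of -21.0 kcal/mol at B3LYP/def2-SVP and of -27.4 kcal/mol at B3LYP-D3(BJ)/def2-SVP, a shift of -6.4 kcal/mol. Within the class, over 482 counted steps, the median shift is -7.4 kcal/mol and eight of ten fall between -9.0 kcal/mol and -6.1 kcal/mol; this step, one of those counted, lies inside that span. For a further step in this class, take 7.4 kcal/mol off its reaction energy at B3LYP/def2-SVP to estimate the one at B3LYP-D3(BJ)/def2-SVP, usually to within 1.6 kcal/mol, as far as that span reaches from the median; that margin is on the change of level alone. This step by the rule: -21.0 kcal/mol less 7.4 kcal/mol comes to -28.4 kcal/mol, where B3LYP-D3(BJ)/def2-SVP gives -27.4 kcal/mol, 1.0 kcal/mol away, inside the margin.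

How often such an estimate holds was counted on some computed cases of the class; for further cases it may hold less often.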